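At the reactant end of the path, the reacting atoms form an open chain that carries two formal charges. The reaction as drawn is `C[C:5]([C-:9](C#N)[N+:7](Cc1ccccc1)=[CH2:2])=[O:3]>>C[C:5]1=[C:9](C#N)[N:7](Cc2ccccc2)[CH2:2][O:3]1`.

As drawn, from left to right, this step is a ring closure of an acyl azomethine ylide to a 4-oxazoline.

On the left, C9 bears the cyano group and the formal negative charge, and it is bonded to both C5 and N7. N7 carries the benzyl group and the formal positive charge, and a double bond joins it to the methylene end, C2. C5 carries the methyl group and a double bond to O3. The chain therefore runs O3, C5, C9, N7, C2, with O3 and C2 as its two ends.

On the right, the same five atoms make a five-membered ring, and the structure as drawn has no formal charges. The methyl group stays on C5, the cyano group on C9 and the benzyl group on N7. C2-O3 forms, and it is the one new bond in the drawing. C5-O3 drops to a single bond, N7-C2 drops to a single bond, and C9-C5 rises to a double bond.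

The setting, unless another is named: electronic energy, B3LYP-D3(BJ)/def2-SVP, the gas phase, with a barrier measured from the minimum at the reactant end of the path. Also, the charges are IAO charges and the bond orders are of Wiberg's kind, in the IAO basis. Along the path the bonds change in one stage.

The atoms to watch are C2 and O3. How far apart do they stand on the way up, and at what energy?
The point at 24% of the stretch of the path in which the bonds change has an electronic energy at B3LYP-D3(BJ)/def2-SVP in the gas phase of 6.7 kcal/mol above the minimum at the reactant end of the path, with 2.27 Å for C2-O3 (bond order 0.21).

Where does the transition state lie?
The transition state comes at 47% of the stretch of the path in which the bonds change.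

How far has C2-O3 come at that transition state?
Early or late is judged here by the bond order: the forming bond has come 33% of its way at the transition state (early under 40%, late over 60%), which makes it early; the place on the way, in per cent of the stretch, is a second measure.

How high is the transition state?
The calculation gives a barrier that comes to 7.6 kcal/mol above the minimum at the reactant end of the path, in electronic energy at B3LYP-D3(BJ)/def2-SVP in the gas phase. Beside that figure stands a barrier that comes to 5.9 kcal/mol above the minimum at the reactant end of the path, in electronic energy at ωB97M-V/def2-TZVP//B3LYP-D3(BJ)/def2-SVP in the gas phase.

Where on the path does the change in C2-O3 reach its midpoint?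
C2-O3 is half changed at 62% of the stretch of the path in which the bonds change.

What length and bond order does C2-O3 have beyond that midpoint, and at what energy?
The point at 75% of the stretch of the path in which the bonds change has an electronic energy at B3LYP-D3(BJ)/def2-SVP in the gas phase of 4.2 kcal/mol above the minimum at the reactant end of the path, with 1.76 Å for C2-O3 (bond order 0.64).

At 75% of that stretch the path is not yet at its end: the energy there lies 9.0 kcal/mol above the minimum at the product end of the path. For the whole step, the calculation finds a reaction energy of -4.8 kcal/mol between the minima at the two ends of the path, in electronic energy at B3LYP-D3(BJ)/def2-SVP in the gas phase.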